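`O=c1oc2ccccc2n1[C@H]1C[C:5](=[O:4])[C@@H]2OC[C@H]1O2.[IrH+:3]<-1<-2<-3<-4<-5(<-[cH]6[cH]1[cH-]4[cH]2[cH]36)[O:2]CC[NH:7]5C`

The benzoxazolone group, the bicyclic acetal and the carbon ring on iridium stay intact on both sides of the step, and the chain from O2 to N7 stays on the metal as a chelate. The step is drawn here: `O=c1oc2ccccc2n1[C@H]1C[C:5](=[O:4])[C@@H]2OC[C@H]1O2.[IrH+:3]<-1<-2<-3<-4<-5(<-[cH]6[cH]1[cH-]4[cH]2[cH]36)[O:2]CC[NH:7]5C>>O=c1oc2ccccc2n1[C@H]1C[C@@H:5]([OH:4])[C@@H]2OC[C@H]1O2.[Ir+:3]<-1<-2<-3<-45(<-[cH]6[cH]4[cH-]3[cH]2[cH]61)[O:2]CC[N:7]5C`. This is a single step of the cycle, from a complex taken as already formed. Arrows in the drawing mark atoms through which ligands lend electrons to the metal, and neighbouring carbons with arrows are held side-on as one unit. The charges drawn on the metal and on its ring cancel, and the complex is neutral. In the starting complex Ir3 holds cyclopentadienyl and an amino alkoxide; H3 sits on the metal as a hydride, H7 sits on N7, and the ketone at C5 belongs to the acetal ring system. At the end that ketone has become a secondary alcohol, and the metal holds the nitrogen and the oxygen of the chelate without a hydride. As drawn, the step is a transfer of two hydrogens, one from iridium and one from nitrogen, to a carbonyl group. At the start and at the end the two drawn molecules make up one complex. The origin of both geometries and energies is a neural network potential, OrbMol v2. By the drawing, C5-H3 and O4-H7 form while Ir3-H3 and N7-H7 break.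

The forecaster had the drawing, the kind of step, the method and a note on the starting form, and no number. The forecaster read the parallel hydride and proton as a concerted transfer outside the metal's coordination sphere, through a cyclic arrangement, with O4 already held to H7 in an organised pair. The alkoxide oxygen was taken as a strong donor that made the hydride rich and ready to leave, while the carbonyl at C5 was judged strained in the bicyclic acetal and activated by the neighbouring ring oxygen; the remote benzoxazolone was given only a mild pull and a role in choosing the face. From this the forecaster pictured an early, asynchronous saddle point, hydride first and proton after, with a modest barrier. Relief of ring strain on reducing the ketone was set against a metal left unsaturated, only partly repaired by donation from N7 and the alkoxide, and the two were thought to nearly cancel, leaving the step slightly uphill. Ir3-H3 was accordingly pictured as stretched only modestly at the transition state and C5-H3 as still long.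

The metal side of the transfer comes first. At the start Ir3-H3 is 1.58 Å, at the saddle point 1.99 Å; on Ir3-H3 at the transition state the forecaster gave 1.72 Å, which is 0.27 Å too short. The carbon side follows. C5-H3 goes from 1.22 Å in the transition state to 1.10 Å at the end; on C5-H3 at the saddle point the forecaster named 1.55 Å, which is 0.33 Å too long. N7-H7 is 1.02 Å at the start and 1.11 Å at the saddle point. At the saddle point the hydride lies nearer to carbon than to the metal but still bridges both, and the proton is on the move. The saddle-point length of O4-H7 is left out, as the method fixes it less well. At the end O4-H7 comes to 0.98 Å. At the transition state O4-C5 reads 1.31 Å; it is 1.21 Å at the start and 1.41 Å at the end. At the saddle point the angle Ir3-H3-C5 comes to 149°, and at the saddle point the angle N7-H7-O4 comes to 169°. At the saddle point Ir3-N7 measures 2.10 Å; it is 2.14 Å at the start and 1.95 Å at the end. Ir3-O2 is 1.98 Å in the transition structure, against 2.05 Å at the start and 1.96 Å at the end.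

OrbMol v2 aims to copy ωB97M-V/def2-TZVPD; a small network trained at that level on like steps corrected the electronic energies. The electronic energies include no zero-point energy, while a hydrogen moves in this step. The measure is gas-phase electronic energy, from the starting minimum. The profile carries a climb of 18.7 kcal/mol to the saddle point and a return barrier of 16.2 kcal/mol. The barrier starts from a single arrangement and conformer of the partners, and a lower one is not ruled out. The forecast of 9.0 kcal/mol for the barrier proved 9.7 kcal/mol too low. The second minimum sits 2.5 kcal/mol above the first, and for the end minus the start the guess was 1.5 kcal/mol, 1.0 kcal/mol too low.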